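`COC[C:9]1=[CH:3][C:1](=O)[C@@H:7]1[Si](C)(C)C>>COC/[C:9]([CH:3]=[C:1]=O)=[CH:7]\[Si](C)(C)C`

`C[Si](C)(C)[C@@H:7]1[C:1](=O)[CH:3]=[C:9]1c1ccoc1>>C[Si](C)(C)/[CH:7]=[C:9](\c1ccoc1)[CH:3]=[C:1]=O`

Taken from left to right as drawn, the one reaction is an electrocyclic ring opening of a cyclobutenone to a vinylketene and so is the other.

The methoxymethyl member and the 3-furyl member differ in the group on C9: a methoxymethyl group in the one, a 3-furyl group in the other. The left-hand side of each reaction is a ketone in a four-membered ring of carbon atoms. Around that ring run C1, C3, C9 and C7: C1 is the carbonyl carbon, C3 carries one hydrogen and is joined to C9 by a double bond, and C7 bears the trimethylsilyl group. The right-hand side of each reaction is an open chain, in which the carbonyl oxygen ends a ketene unit at C1 and C3, and C7 with its silyl group is the end carbon of an alkene at C9. In both reactions C1-C7 breaks and the ring is gone. C1-C3 rises to a double bond and C9-C7 rises to a double bond, while C3-C9 drops to a single bond. On each side the varied group is bonded directly to C9, an atom whose bonds change: in the ring C9 stands next to C7, one end of the bond that breaks, and in the chain it links C3 and C7. The methoxymethyl group is attached through its methylene carbon, the 3-furyl group through a carbon of the furan ring.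

The level B3LYP-D3(BJ)/def2-SVP and electronic energy are common to the four reaction energies; the structures of reactants and products were optimised once, in the gas phase, and both media use them; both reaction energies are defined alike: the difference between the reactant and the product, each at its lowest located minimum, with the left-hand side subtracted; lower means further towards the negative; at 1.0 kcal/mol or less apart, two reaction energies are too close to call. In the gas phase the methoxymethyl member shows a reaction energy of -3.8 kcal/mol, the 3-furyl member one of 2.5 kcal/mol: the methoxymethyl member is lower in reaction energy by 6.3 kcal/mol. For the reaction energy in a conductor-like polarizable continuum model of toluene the calculation returns -2.9 kcal/mol for the methoxymethyl member and 3.7 kcal/mol for the 3-furyl member; the methoxymethyl member's reaction energy is the lower of the two, by 6.6 kcal/mol. On paper, the 3-furyl member's reaction forwards and the methoxymethyl member's backwards add up to an exchange, whose energy is the 3-furyl member's reaction energy less the methoxymethyl member's. Putting the conductor-like model of toluene in place of the gas phase shifts the methoxymethyl member's reaction energy by +0.9 kcal/mol and the 3-furyl member's by +1.2 kcal/mol: the difference goes from +6.3 kcal/mol to +6.6 kcal/mol, a change of 0.3 kcal/mol. From 256 reactions of this class 275 pairs were formed and counted: signs aside, the median is 1.0 kcal/mol for a reaction energy's shift and 0.3 kcal/mol for a difference's change, and 0.5 kcal/mol bounds the change in eight pairs out of ten; of 198 pairs with a lower member in the gas phase, that member is still the lower in the conductor-like model of toluene in 188, the other one in none, and the call is too close in 10; this pair was itself counted. Given a further pair from this class, carry the difference in the gas phase over unchanged; eight times out of ten the difference in the conductor-like model of toluene lies within 0.5 kcal/mol of that; the ranking is kept in 188 of 198 ranked pairs; one reaction energy alone shifts by 1.0 kcal/mol in the median, at least double the 0.3 kcal/mol of a difference; what is measured is the change of medium, not the error of the continuum model. Carried over unchanged, this pair's difference would be off by 0.3 kcal/mol, within the 0.5 kcal/mol allowed; the methoxymethyl member stays the lower member, in the gas phase and in the conductor-like model of toluene.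

How often such an estimate holds was counted on some computed cases of the class; for further cases it may hold less often.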